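What sits on or beside the reacting atoms? The reaction as drawn is `O=C1CC[N+:8](=[CH2:2])[N-:7]1.CC[C:1]#[C:3]C>>CC[C:1]1=[C:3](C)[CH2:2][N:8]2CCC(=O)[N:7]21`. The left partner holds a five-membered ring with a carbonyl group. In that partner C2 is a bare methylene end, double-bonded to N8, and N8 carries the formal plus charge. N7 carries the formal minus charge and is bonded to N8 and to the carbonyl carbon. In the right partner C1 bears an ethyl group, C3 bears a methyl group, and the triple bond C3-C1 joins them.

As drawn, from left to right, this step is a 1,3-dipolar cycloaddition of an azomethine imine to an alkyne.

Which bonds have to change? C2-C3 forms, and N7-C1 forms. C2-N8 drops to a single bond as drawn, and C3-C1 is drawn double in the product.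

What can be said about the height of the climb from these structures alone? The forecaster reasoned that the azomethine imine would be reactive. It thought the charge on N7 would be only partly delocalized into the carbonyl and that unsubstituted C2 would be open to attack. The forecaster reasoned that the ethyl and methyl groups would raise the empty pi orbital of the alkyne and offer no conjugation. The forecaster concluded that the weaker overlap would keep the barrier from being low. And the energy of the whole step? The forecaster argued that two new single bonds would replace two pi bonds and that the charge separation of the azomethine imine would be quenched. A strongly negative reaction energy was expected.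

Those are arguments, and a sceptic wants the number. First, what is being counted has to be fixed. Energies are given in electronic energy at ωB97M-V/def2-TZVP//B3LYP-D3(BJ)/def2-SVP in the gas phase and a barrier is counted from the separated molecules, unless something else is named. For the climb, the calculation arrives at an 11.3 kcal/mol barrier above the separated molecules, in electronic energy at ωB97M-V/def2-TZVP//B3LYP-D3(BJ)/def2-SVP in the gas phase. The blind forecast of 21.0 kcal/mol for the barrier in electronic energy above the separated molecules at ωB97M-V/def2-TZVP//B3LYP-D3(BJ)/def2-SVP in the gas phase lies 9.7 kcal/mol over the calculated value.

How much of that figure rests on the choice of method? Level after level on the same structures (the saddle point and the minima on both sides, from B3LYP-D3(BJ)/def2-SVP), the barrier in electronic energy above the separated molecules in the gas phase reads 6.7 kcal/mol at B3LYP-D3(BJ)/def2-SVP, 5.6 kcal/mol at PBE0-D3(BJ)/def2-SVP, 9.2 kcal/mol at PBE0-D3(BJ)/def2-TZVP and 11.3 kcal/mol at ωB97M-V/def2-TZVP. Each step along that row can be taken against the starting method. In electronic energy in the gas phase, the change from B3LYP-D3(BJ)/def2-SVP to PBE0-D3(BJ)/def2-SVP//B3LYP-D3(BJ)/def2-SVP lowers the barrier, counted from the separated molecules, by 1.1 kcal/mol. In electronic energy in the gas phase, the change from B3LYP-D3(BJ)/def2-SVP to PBE0-D3(BJ)/def2-TZVP//B3LYP-D3(BJ)/def2-SVP raises the barrier, counted from the separated molecules, by 2.5 kcal/mol.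

What does a surrounding continuum do to the climb? Take one medium under its two models. At B3LYP-D3(BJ)/def2-SVP, in electronic energy, a conductor-like polarizable continuum model of acetonitrile in place of the gas phase raises the barrier, counted from the separated molecules, by 5.2 kcal/mol. At B3LYP-D3(BJ)/def2-SVP, in electronic energy, the SMD (solvation model based on density) continuum model of acetonitrile in place of the gas phase raises the barrier, counted from the separated molecules, by 5.3 kcal/mol. The second medium gets the same treatment. At B3LYP-D3(BJ)/def2-SVP, in electronic energy, a conductor-like polarizable continuum model of toluene in place of the gas phase raises the barrier, counted from the separated molecules, by 2.8 kcal/mol. At B3LYP-D3(BJ)/def2-SVP, in electronic energy, the SMD (solvation model based on density) continuum model of toluene in place of the gas phase raises the barrier, counted from the separated molecules, by 3.0 kcal/mol.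

One question remains: where does the step lead? The step has a reaction energy that comes to -49.1 kcal/mol between the minima at the two ends of the path, in electronic energy at B3LYP-D3(BJ)/def2-SVP in the gas phase. The same step shows a reaction energy that comes to -48.8 kcal/mol between the minima at the two ends of the path, in electronic energy at ωB97M-V/def2-TZVP//B3LYP-D3(BJ)/def2-SVP in the gas phase. The calculation also finds a reaction energy that comes to -58.9 kcal/mol between the separate, relaxed molecules of the two sides, in electronic energy at ωB97M-V/def2-TZVP//B3LYP-D3(BJ)/def2-SVP in the gas phase. The blind forecast of -50.0 kcal/mol for the reaction energy in electronic energy between the separate, relaxed molecules of the two sides at ωB97M-V/def2-TZVP//B3LYP-D3(BJ)/def2-SVP in the gas phase lies 8.9 kcal/mol over the calculated value.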